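How far does the barrier of this step differ from one level of theory to another?

Start with what the structures show, before any energy comes in. The step is `O=C1CCC[CH:10]=[C:9]1F.FC(F)(F)[C:8](=[O:7])[O:6][OH:4]>>O=C1CCC[C@@H:10]2[C@@:9]1(F)[O:4]2.FC(F)(F)[C:8]([OH:7])=[O:6]`. The molecule on the left is a six-membered ring with a ketone in it. C9 bears the fluorine and is bonded to the ketone carbon. C10 bears one hydrogen and is joined to the chain of three methylene groups that runs round the ring to the ketone carbon. C10 and C9 share the double bond. In the other molecule, the trifluoromethyl group stands on C8, C8 carries the doubly bonded O7 and the singly bonded O6, and O6 is joined to O4, which carries H4.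

On the right of the arrow, O4 is bonded to both C10 and C9. The new bonds C10-O4 and C9-O4 form, and C10-C9 drops to a single bond. O4-O6 breaks and O4-H4 breaks. H4-O7 forms, C8-O7 drops to a single bond, and O6-C8 rises to a double bond.

The step drawn here, read from left to right, is an epoxidation of an alkene by a peracid (the Prilezhaev reaction).

The saddle point of this step and the minima on both sides were optimised at B3LYP-D3(BJ)/def2-SVP in the gas phase. Every other level here is a single point on those geometries. That leaves two open questions. What does going to another level do to the barrier? And how high is the barrier at each level?

Unless something else is named, an energy here is an electronic energy at B3LYP-D3(BJ)/def2-SVP in the gas phase and a barrier is counted from the separated molecules.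

Begin with the first of the two single points: from B3LYP-D3(BJ)/def2-SVP to B3LYP/def2-SVP//B3LYP-D3(BJ)/def2-SVP the barrier, counted from the separated molecules, rises by 4.3 kcal/mol; both barriers are in electronic energy in the gas phase. The second single point brings the other shift: from B3LYP-D3(BJ)/def2-SVP to PBE0-D3(BJ)/def2-SVP//B3LYP-D3(BJ)/def2-SVP the barrier, counted from the separated molecules, rises by 3.8 kcal/mol; both barriers are in electronic energy in the gas phase.

Those are differences. What are the barriers themselves, in the same order of levels, with the geometry's own level at the head? Side by side, one set of structures, the saddle point and the minima on both sides as optimised at B3LYP-D3(BJ)/def2-SVP, gives a barrier in electronic energy above the separated molecules in the gas phase of 7.9 kcal/mol at B3LYP-D3(BJ)/def2-SVP, 12.2 kcal/mol at B3LYP/def2-SVP and 11.7 kcal/mol at PBE0-D3(BJ)/def2-SVP.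

And what lies between the two sides of the arrow, at the same three levels? The geometry's own level assigns the step a -52.5 kcal/mol reaction energy at B3LYP-D3(BJ)/def2-SVP in the gas phase, in electronic energy, between the separate, relaxed molecules of the two sides. The first single point brings a -52.4 kcal/mol reaction energy at B3LYP/def2-SVP//B3LYP-D3(BJ)/def2-SVP in the gas phase, in electronic energy, between the separate, relaxed molecules of the two sides. The second single point brings a -58.0 kcal/mol reaction energy at PBE0-D3(BJ)/def2-SVP//B3LYP-D3(BJ)/def2-SVP in the gas phase, in electronic energy, between the separate, relaxed molecules of the two sides.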